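Which bonds have to be made and broken in `F[C:5](=[CH2:3])[N-:7][N+:2]#[C:8]c1ccccc1>>F[C:5]1=[N:7][N:2]=[C:8](c2ccccc2)[CH2:3]1`, and how high is the barrier of this step? The step drawn here, read from left to right, is a 1,5-electrocyclisation of an N-vinyl nitrile imine.

C8-C3 has to be made: it is the one new bond, and it joins two atoms that stand at opposite ends of a chain. Three drawn bonds change their order, and none of them is lost outright: C5-C3 drops to a single bond, N7-C5 rises to a double bond, and C8-N2 drops from a triple to a double bond.

The reactant is an open chain of five atoms, running C3, C5, N7, N2, C8, with one substituent of note at each of C5 and C8. C3 is a methylene end carrying two hydrogens and joined by a double bond to C5. C5 bears the fluorine and is joined by a single bond to N7. N7 carries the formal negative charge and has two neighbours, C5 and N2. N2 carries the formal positive charge and is joined by a triple bond to C8. C8 bears the phenyl ring. The nitrogen-nitrogen bond is drawn single on both sides of the arrow, and the bonds of the phenyl ring and the bond to fluorine stand outside the list of changes.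

The new bond closes a five-membered ring that carries no formal charge; C5 keeps its fluorine, C8 its phenyl ring, and C3 now stands in the ring as a methylene group between C5 and C8.

Gas phase, electronic energies, barriers from the reactant at its lowest located minimum; the geometries come from B3LYP-D3(BJ)/def2-SVP. The barrier of this step: 20.8 kcal/mol at B3LYP/def2-SVP; 18.4 kcal/mol at B3LYP-D3(BJ)/def2-SVP; the move, -2.4 kcal/mol. The 99 steps of its class computed alike show -1.5 kcal/mol in the median for that change, eight of ten between -2.0 kcal/mol and -0.7 kcal/mol: this step lies under the lower end of that span. For a next step of this class computed alike: add the class's median to the barrier at B3LYP/def2-SVP and allow for 0.8 kcal/mol: in eight of ten or more of these steps the sum lay that near the barrier at B3LYP-D3(BJ)/def2-SVP. For this step the sum is 19.3 kcal/mol and the barrier at B3LYP-D3(BJ)/def2-SVP 18.4 kcal/mol: 0.9 kcal/mol apart, outside the allowance; without the median added the miss is 2.4 kcal/mol; this step is itself among the 99 steps counted.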